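Let us begin with what the forecaster had in front of it: the structures, the bonds that change, the level, the medium and the question. It had no number from the calculation, so it had neither a length nor an energy to lean on. We put the same drawing on the board: `N#C[C:4]([O:8][CH2:2][CH:7]=[CH2:6])=[S:9]>>N#C[C:4](=[O:8])[S:9][CH2:6][CH:7]=[CH2:2]`.

As drawn, from left to right, this step is a concerted [3,3] rearrangement of an O-allylic thiono compound to the S-allylic thiolo compound.

Let us read the left side slowly. C4 carries the cyano group, a double bond to S9 and a single bond to O8. O8 holds the allyl chain through C2, C7 is joined to C2, and C7 carries the double bond to the end carbon C6. On the way across, S9-C6 forms and O8-C2 breaks. C4-O8 rises to a double bond, while S9-C4 drops to a single bond. In the allyl chain, C2-C7 rises to a double bond and C7-C6 drops to a single bond. The reacting atoms O8, C2, C7, C6, S9 and C4 make a ring of six atoms at the transition state, and its shape is a boat.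

Now we follow the forecaster. The forecaster reasoned that a carbonyl with a carbon-sulfur single bond should be much more stable than a thiocarbonyl with a carbon-oxygen single bond. From that driving force it concluded that the transition state would be early. The forecaster expected O8-C2 to be only moderately stretched, and it expected S9-C6 to be still long. The forecaster pictured sulfur as a large soft atom with a long normal bond, so it expected the forming contact to be the longer of the two. The forecaster expected the cyano group to stabilise negative charge on the oxygen-carbon-sulfur fragment, so it reasoned that the barrier should come down. It expected the boat to add a penalty through eclipsing. The forecaster judged that these effects should balance into one estimate of the barrier.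

Now we turn to the calculation. The saddle point has a single imaginary frequency of 386i cm-1, and the path runs in one stage.

We take the breaking bond. The computed path starts with O8-C2 at 1.45 Å at the reactant end of the path, and the saddle point carries O8-C2 at 1.93 Å at the transition state. The forecast of 2.05 Å for O8-C2 is 0.12 Å longer than the calculated value and counts as a hit.

Next comes the forming bond. The path ends with S9-C6 at 1.85 Å at the product end of the path, and the saddle point carries S9-C6 at 2.60 Å at the transition state. The forecast of 2.55 Å for S9-C6 is 0.05 Å shorter than the calculated value and counts as a hit.

How far has each bond come? The charges are IAO charges and the bond orders are of Wiberg's kind, in the IAO basis, at B3LYP-D3(BJ)/def2-SVP. Around the ring, the optimised structure has S9-C6 with a bond order of 0.29 at the transition state and O8-C2 with a bond order of 0.40. At the central carbon C4 we read C4-O8 with a bond order of 1.44 beside S9-C4 with a bond order of 1.42. In the allyl chain we read C2-C7 with a bond order of 1.36 beside C7-C6 with a bond order of 1.56. Put as progress, O8-C2 stands at 55% of its change in bond order, and S9-C6 stands at 30% of its change in bond order. Over the pair, on average the two forming and breaking bonds stand at 42% of their change in bond order. The blind forecast that the transition state would be early does not hold: the saddle point is central.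

We can look at the motion itself. O8-C2 makes up 72% of the stretching of the two forming and breaking bonds in the imaginary mode, and S9-C6 makes up 28% of the stretching of the two forming and breaking bonds in the imaginary mode. At the transition state, O8-C2 is further along than S9-C6, and along the path O8-C2 changes before S9-C6.

Last come the energies. Energies are given in electronic energy at ωB97X-D/def2-TZVP//B3LYP-D3(BJ)/def2-SVP in the gas phase, unless something else is named, and a barrier is counted from the reactant at its lowest located minimum. Across the step, the calculation arrives at a reaction energy of -12.5 kcal/mol in electronic energy between the separate, relaxed molecules of the two sides at ωB97X-D/def2-TZVP//B3LYP-D3(BJ)/def2-SVP in the gas phase.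

How high is the climb? With the saddle point and the minima on both sides kept as optimised at B3LYP-D3(BJ)/def2-SVP, the barrier in electronic energy above the reactant at its lowest located minimum in the gas phase comes to 25.7 kcal/mol at B3LYP-D3(BJ)/def2-SVP, 23.8 kcal/mol at B3LYP-D3(BJ)/def2-TZVP, 31.5 kcal/mol at M06-2X/def2-TZVP, 29.1 kcal/mol at ωB97X-D/6-311+G(d,p) and 30.0 kcal/mol at ωB97X-D/def2-TZVP. The blind forecast of 27.0 kcal/mol for the barrier in electronic energy above the reactant at its lowest located minimum at ωB97X-D/def2-TZVP//B3LYP-D3(BJ)/def2-SVP in the gas phase lies 3.0 kcal/mol under the calculated value.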